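Which bonds have to be made and broken in `CC(=O)N(C)[CH2:2][C:4](=O)[N:5]=[N+:8]=[N-:1]>>CC(=O)N(C)[CH2:2][N:5]=[C:4]=O.[N:8]#[N:1]`? C2-N5 forms, C2-C4 breaks and N5-N8 breaks: one new bond and two lost ones.

What happens to the bonds that neither form nor break? C4-N5 is a single bond in the acyl azide and rises to a double bond in the isocyanate `CC(=O)N(C)CN=C=O`. N8-N1 is drawn as a double bond in the azide chain and as a triple bond in the nitrogen molecule `N#N`.

Which atoms carry these bonds in the reactant `CC(=O)N(C)[CH2:2][C:4](=O)[N:5]=[N+:8]=[N-:1]`? C4 is the carbonyl carbon, joined to its oxygen, to C2 and to N5. C2 is a methylene carbon that stands between C4 and an amide nitrogen, and that nitrogen also bears a methyl group and an acetyl group. N5, N8 and N1 form a chain of three nitrogens, with the formal plus charge on N8 and the formal minus charge on N1. None of the bonds within the acetyl and methyl groups changes.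

Where does each labelled atom end up? C2 keeps its amide nitrogen and its two hydrogens and exchanges C4 for N5 as a partner. N5 ends with C2 and C4 as its neighbours. C4 ends with N5 and its oxygen, a double bond to each. N8 and N1 leave as a separate molecule, so one molecule gives two, and the formal charges of the azide chain are gone.

How high is the saddle point of this step?

Energies are electronic, at B3LYP-D3(BJ)/def2-SVP; the barrier is counted from the minimum at the reactant end of the path; each number in a solvent rests on single points at the gas-phase geometries and is set against the gas phase; 0.5 kcal/mol or less counts as about the same. The calculation finds for this step a barrier of 33.5 kcal/mol in the gas phase. In the conductor-like model acetonitrile raises the barrier by 0.7 kcal/mol and toluene raises it by 0.3 kcal/mol: the second counts as about the same as in the gas phase. In SMD acetonitrile raises the barrier by 1.0 kcal/mol and toluene raises it by 0.3 kcal/mol: the second counts as about the same as in the gas phase. The conductor-like model and SMD lie within 0.5 kcal/mol of each other in the barrier, for each solvent.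

Charges are IAO charges. The labelled atoms are the methylene carbon C2, the carbonyl carbon C4 and the three azide nitrogens N5, N8 and N1; at them C2-N5 forms, C2-C4 and N5-N8 break, and C4-N5 and N8-N1 change their bond order. The labelled atoms bear 0.35 e less charge, whatever its sign, at the transition state than at the reactant end of the path. In every 100 steps computed alike whose labelled atoms bear over 0.10 e less charge, signs aside, at the transition state, acetonitrile in the conductor-like model lowers the barrier in 31, raises it in 33 and leaves it about the same in 36: this step belongs to the 33 with the higher barrier; in SMD acetonitrile raises this step's barrier.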